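The forecaster saw the two drawn structures, the bonds that change, the level and the medium. It saw no energy, no optimised geometry and no frequency. Everything it said had to come from the connectivity alone.

What do the structures show? The reactant is `CC#C[C:3](=O)[C:9]#[N:7]`. A methyl group sits on an alkyne, the alkyne is bonded to the carbonyl carbon C3, and C3 carries the cyano group through its carbon C9. The product is `CC#C[C:3](=O)[N+:7]#[C-:9]`. Here the same two-atom unit is attached through its nitrogen N7, which now bears a formal positive charge, while C9 is terminal and bears a formal negative one. Nothing else in the skeleton moves.

Which bonds must change? C3-C9 breaks and C3-N7 forms. The three reacting atoms C3, C9 and N7 make up a ring of three atoms at the transition state, so the carbonyl carbon passes from one end of the cyano unit to the other while it stays in touch with both.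

How did the forecaster picture that passage? The forecaster pictured C3 bridging C9 and N7, with the cyano unit turning in place. It reasoned that in such a three-centre arrangement both partial bonds should be stretched beyond ordinary bonds. It expected the cyano group to lie almost side-on to C3, with the breaking bond somewhat the longer of the two.

How did it come to a barrier? The forecaster reasoned that a carbon-carbon sigma bond would have to be given up with only partial repayment from the new carbon-nitrogen bond. It also thought that the carbonyl group would make migration easier than for an alkyl group, since the oxygen should help to steady a bridged C3 with some positive character. The alkynyl group, in the forecaster's view, would steady the acyl fragment somewhat and would shift the barrier only slightly.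

Where on the path did it put the saddle point? The forecaster assumed that the isocyanide would lie above the cyanide in energy. It inferred that the transition state should therefore be late.

Now the geometry. At the start, the optimised structure has a C3-C9 distance of 1.48 Å at the reactant end of the path. At the saddle point the calculation finds a C3-C9 distance of 1.88 Å at the transition state. The forecast of 1.90 Å for C3-C9 came out 0.02 Å too long, which counts as a hit.

The new bond is next. The same structure shows a C3-N7 distance of 1.89 Å. For this contact, the forecast of 1.85 Å for C3-N7 came out 0.04 Å too short, which counts as a hit. When the migration is complete there is a C3-N7 distance of 1.41 Å at the product end of the path.

Is this structure a true saddle point for the migration? It has a single imaginary frequency of 489i cm-1. In that motion C3-N7 makes up 49% of the stretching of the two forming and breaking bonds in the imaginary mode, and C3-C9 makes up 51% of the stretching of the two forming and breaking bonds in the imaginary mode.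

How far have the bonds come? A word on the measure: the bond orders are of Wiberg's kind, in the IAO basis and the charges are IAO charges, at B3LYP-D3(BJ)/def2-SVP. By it, C3-N7 has made 35% of its change in bond order at the transition state, and C3-C9 has made 59% of its change in bond order. The link inside the cyano unit keeps a C9-N7 bond order of 2.49. On average the two forming and breaking bonds stand at 47% of their change in bond order. On the place of the saddle point along the path, the blind forecast that the transition state would be late does not hold: the saddle point is central.

What of the course as a whole? Along the path the bonds change in one stage.

How high is the climb? The convention comes before the number: barriers are counted from the minimum at the reactant end of the path; unless something else is named they are given in electronic energy, in the gas phase, at ωB97M-V/def2-TZVP//B3LYP-D3(BJ)/def2-SVP. The computed path has a reaction energy in electronic energy between the minima at the two ends of the path at ωB97M-V/def2-TZVP//B3LYP-D3(BJ)/def2-SVP in the gas phase that comes to 11.5 kcal/mol. For the step itself the result is a barrier of 42.4 kcal/mol in electronic energy above the minimum at the reactant end of the path at ωB97M-V/def2-TZVP//B3LYP-D3(BJ)/def2-SVP in the gas phase. The blind forecast of 50.0 kcal/mol for the barrier in electronic energy above the minimum at the reactant end of the path at ωB97M-V/def2-TZVP//B3LYP-D3(BJ)/def2-SVP in the gas phase came out 7.6 kcal/mol too high.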